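`C/[N+:7]([CH2-:9])=[CH:8]\C#N.C[C:1]#[C:3]Br>>C[N:7]1[CH2:9][C:1](C)=[C:3](Br)[C@H:8]1C#N`

`CC/[CH:8]=[N+:7](\C)[CH2-:9].C[C:1]#[C:3]Br>>CC[C@H:8]1[N:7](C)[CH2:9][C:1](C)=[C:3]1Br`

Taken from left to right as drawn, the one reaction is a 1,3-dipolar cycloaddition of an azomethine ylide to an alkyne and so is the other.

One group separates these two drawings: the cyano member has a cyano group on C8 where the ethyl member has an ethyl group. The left-hand side of each reaction holds two molecules. One is an azomethine ylide, with its positively charged nitrogen N7 joined to the negatively charged methylene end C9 and double-bonded to C8. The other is an alkyne whose triple bond C1-C3 carries a methyl group on C1 and bromine on C3. The right-hand side holds one neutral molecule, a five-membered ring made of N7, C9, C1, C3 and C8. Two new bonds close that ring: C8-C3 forms and C9-C1 forms. No bond is gone outright. C1-C3 is a double bond on the right, and the carbon-nitrogen double bond of the left-hand side is a single bond there. The formal charges on N7 and C9 are gone as well. The changed group sits directly on C8, an atom whose bonds change, on both sides: on the left on the doubly bonded carbon of the ylide, on the right on the ring carbon between N7 and C3.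

The four reaction energies are electronic energies, computed at B3LYP-D3(BJ)/def2-SVP; the four numbers rest on the structures optimised in the gas phase; a reaction energy is, for both members, the difference between the separate, relaxed molecules of the two sides, left-hand side subtracted from right-hand side; lower means further towards the negative; at 1.0 kcal/mol or less apart, two reaction energies are too close to call.

Taken in the gas phase, the reaction energy is -77.5 kcal/mol in the cyano member's case and -97.2 kcal/mol in the ethyl member's, so that the ethyl member lies 19.7 kcal/mol lower.

The cyano member's reaction energy in a conductor-like polarizable continuum model of toluene amounts to -74.9 kcal/mol, the ethyl member's to -95.5 kcal/mol: the ethyl member is lower in reaction energy by 20.6 kcal/mol.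

The difference, the ethyl member's reaction energy less the cyano member's, is what a formal exchange would cost or give: the ethyl member's reaction forwards together with the cyano member's backwards.

Between the gas phase and the conductor-like model of toluene the shifts in reaction energy are +2.6 kcal/mol for the cyano member, +1.7 kcal/mol for the ethyl member; the difference reads -19.7 kcal/mol in the gas phase and -20.6 kcal/mol in the conductor-like model of toluene and so changes by 0.9 kcal/mol.

In this class, where 545 pairs of 374 reactions are counted, a reaction energy shifts by 2.3 kcal/mol in the median, a difference by 0.4 kcal/mol (sizes only); eight in ten differences change by 0.8 kcal/mol at most; a lower member is named in the gas phase in 468 pairs; in the conductor-like model of toluene that member stays lower in 462, gives way in none, and the call is too close in 6; this pair is part of that count.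

Given a further pair from this class, no correction is applied: the difference in the gas phase is taken over in the conductor-like model of toluene, and eight times out of ten that misses by 0.8 kcal/mol or less; the ranking is kept in 462 of 468 ranked pairs; one reaction energy alone shifts by 2.3 kcal/mol in the median, at least double the 0.4 kcal/mol of a difference; the counts compare one setting with the other and give no verdict on the continuum model.

In this pair the difference changes by 0.9 kcal/mol, outside the rule's 0.8 kcal/mol; and the ethyl member keeps the lower reaction energy from the gas phase to the conductor-like model of toluene.

How often such an estimate holds was counted on some computed cases of the class; for further cases it may hold less often.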